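`CC(C)C(=O)[C@H]1C[C@H:4]2[CH:2]=[N:8][C@@H:1]1[N:9]=[N:3]2`

The bonds to look at are C4-N3 and N9-C1 in `CC(C)C(=O)[C@H]1C[C@H:4]2[CH:2]=[N:8][C@@H:1]1[N:9]=[N:3]2>>CC(C)C(=O)[C@H]1C[CH:4]=[CH:2][N:8]=[CH:1]1.[N:3]#[N:9]`. As drawn, from left to right, this step is a retro-Diels-Alder loss of dinitrogen from the bicyclic adduct of an azine and an alkene. The reactant `CC(C)C(=O)[C@H]1C[C@H:4]2[CH:2]=[N:8][C@@H:1]1[N:9]=[N:3]2` is a bicycle with C1 and C4 as its bridgeheads, each carrying one hydrogen. Three bridges of two atoms join them: N9 and N3, doubly bonded to each other; C2 and N8, also doubly bonded to each other; and a saturated pair of carbons, a methylene on C4 and, on C1, a ring carbon that carries the isopropyl ketone group. C4-N3 breaks at one bridgehead and N9-C1 breaks at the other. N3 and N9 leave as dinitrogen, `N#N`, held by a triple bond. The other product, `CC(C)C(=O)[C@@H]1[CH:1]=[N:8][CH:2]=[CH:4]C1`, is a six-membered ring of five carbons and N8. New in that ring, C4-C2 rises to a double bond and C1-N8 rises to a double bond, while N8-C2 drops to a single bond. C4 now bears its hydrogen, C2 and the methylene; C1 bears its hydrogen, N8 and the ketone-bearing carbon. Gas phase, electronic energies, barriers from the reactant at its lowest located minimum; the geometries come from B3LYP-D3(BJ)/def2-SVP. From M06-2X/def2-TZVP to ωB97M-V/def2-TZVP this step's barrier goes from 10.2 kcal/mol to 11.6 kcal/mol: by +1.4 kcal/mol. The 376 steps of its class computed alike show +1.3 kcal/mol in the median for that change, eight of ten between +1.2 kcal/mol and +1.5 kcal/mol: this step lies inside that span. For a next step of this class computed alike, add the class's median to its barrier at M06-2X/def2-TZVP and allow 0.2 kcal/mol either way for the barrier at ωB97M-V/def2-TZVP: eight of ten or more of the counted steps lay inside. Taken as it is, this step's barrier at M06-2X/def2-TZVP misses the one at ωB97M-V/def2-TZVP by 1.4 kcal/mol; the class's median added gives a sum of 11.5 kcal/mol, 0.1 kcal/mol away: within the allowance. The 376 steps counted include this step.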